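`O=[N+]([O-])c1ccc([C:8](=[O:3])[SiH3:9])cc1`

Which groups sit on the reacting atoms? C8 is a carbonyl carbon. It bears O3 through a double bond, Si9 through a single bond, and a benzene ring through a further single bond. Si9 bears three hydrogens in addition to C8, and O3 has C8 as its one neighbour. The ring is six-membered, and a nitro group stands on the ring carbon opposite the one that bears C8. That group has the formal charges as drawn, plus on nitrogen and minus on one oxygen, and the molecule as a whole is neutral.

What is drawn on each side? The step is `O=[N+]([O-])c1ccc([C:8](=[O:3])[SiH3:9])cc1>>O=[N+]([O-])c1ccc([C:8][O:3][SiH3:9])cc1`.

As drawn, from left to right, this step is a 1,2-shift of silicon from carbon to oxygen in an acylsilane.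

Which bonds change, and between which atoms? One bond forms, one breaks, and a third changes its order. Si9-O3 forms, joining the silicon atom to the oxygen of the carbonyl group. Si9-C8 breaks, parting the silicon atom from the carbonyl carbon. C8-O3 drops to a single bond.

What does each reacting atom bear in the product? O3 now stands between C8 and Si9, with a single bond to each. C8 has two neighbours as drawn, O3 and the ring. Si9 bears O3 and its three hydrogens.

What stays as it was? The ring, the nitro group and the bond that joins C8 to the ring are drawn alike on both sides.

Gas phase, electronic energies, barriers from the reactant at its lowest located minimum; the geometries come from B3LYP-D3(BJ)/def2-SVP.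

36.1 kcal/mol at B3LYP-D3(BJ)/def2-SVP, 32.6 kcal/mol at B3LYP-D3(BJ)/def2-TZVP: this step's barrier moves by -3.5 kcal/mol between the two.

Eight of ten of the 43 steps of its class computed alike show a move between -3.9 kcal/mol and -3.2 kcal/mol, with a median of -3.6 kcal/mol: this step lies inside that span.

The barrier at B3LYP-D3(BJ)/def2-SVP with the class's median added came within 0.4 kcal/mol of the barrier at B3LYP-D3(BJ)/def2-TZVP in eight of ten or more of these steps: allow for as much on a next step of the class.

For this step too the sum came within the allowance: 32.5 kcal/mol, 0.1 kcal/mol from its barrier at B3LYP-D3(BJ)/def2-TZVP; with nothing added the two barriers lie 3.5 kcal/mol apart; this step is one of the 43 steps counted.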